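`C[C@]1([N+](=O)[O-])C[C@@H:1]2[N:5]=[N:3][C@@:8]1(C)[N:2]=[N:7]2>>C[C@]1([N+](=O)[O-])C[CH:1]=[N:5][N:3]=[C:8]1C.[N:7]#[N:2]`

`CC1(C)C[C@H:1]2[N:5]=[N:3][C@:8]1(C)[N:2]=[N:7]2>>CC1(C)C[CH:1]=[N:5][N:3]=[C:8]1C.[N:7]#[N:2]`

The pair shown is made of two reactions of a single class: each time, from left to right as drawn, a retro-Diels-Alder loss of dinitrogen from the bridged adduct of an azine and an alkene or allene.

One swap separates the two: the nitro group of the nitro member is a methyl group in the methyl member, on the unlabelled ring carbon bonded to C8. Each left-hand side is a single bridged molecule with C1 and C8 as bridgeheads. Three bridges join them: N5 and N3, N2 and N7, and a two-carbon link made of a methylene and the substituted carbon. Each right-hand side is two molecules: a six-membered ring of C1, N5, N3, C8 and those two carbons, plus dinitrogen from N2 and N7. For both members, two bonds break: C8-N2 and N7-C1. C8-N3 rises to a double bond, and so does C1-N5. N5-N3 drops to a single bond. N2-N7 rises to a triple bond. On the left-hand side, the changed group is on no atom whose bonds change: its carbon is next to C8, and the methylene stands between that carbon and C1. On the right-hand side, it keeps that place in the six-membered ring: next to C8, and further off from C1.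

Neither the kind of energy nor the level changes: each number is an electronic reaction energy at B3LYP-D3(BJ)/def2-SVP; either member's reaction energy is a difference between the separate, relaxed molecules of the two sides: right-hand side less left-hand side; reactants and products keep their gas-phase structures, and the solvent model is applied to these in a single-point calculation; reaction energies are ranked with their signs, the more negative being the lower, and not ranked at 1.0 kcal/mol or less apart.

In the gas phase, -35.0 kcal/mol is computed as the reaction energy of the nitro member, -32.6 kcal/mol as that of the methyl member; the difference comes to 2.4 kcal/mol, and the lower value belongs to the nitro member.

The nitro member has a reaction energy of -35.3 kcal/mol in a conductor-like polarizable continuum model of acetonitrile, the methyl member one of -33.4 kcal/mol: a difference of 1.9 kcal/mol, and the nitro member lies lower.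

Subtracting the nitro member's reaction energy from the methyl member's gives the energy of a formal exchange: the methyl member's reaction forwards, the nitro member's backwards.

The nitro member's reaction energy shifts by -0.3 kcal/mol between the gas phase and the conductor-like model of acetonitrile; the methyl member's shifts by -0.8 kcal/mol; the difference reads +2.4 kcal/mol in the gas phase and +1.9 kcal/mol in the conductor-like model of acetonitrile and so changes by 0.5 kcal/mol.

From 385 reactions of this class 416 pairs were formed and counted: the median shift of a reaction energy is 2.4 kcal/mol in size, the median change of a difference 0.3 kcal/mol; eight in ten differences change by 0.7 kcal/mol or less; a lower member is named in the gas phase in 191 pairs; in the conductor-like model of acetonitrile that member stays lower in 157, gives way in none, and the call is too close in 34; the pairs counted for the class include this pair.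

On a further pair from this class, estimate the difference in the conductor-like model of acetonitrile by the one in the gas phase; eight times out of ten the two lie within 0.7 kcal/mol; in 157 of the 191 ranked pairs the lower member stays the same; one reaction energy alone shifts by 2.4 kcal/mol in the median, at least double the 0.3 kcal/mol of a difference; the accuracy of the continuum model is not what these counts test.

The rule, applied to this pair, misses by 0.5 kcal/mol, within the 0.7 kcal/mol allowed; and the nitro member keeps the lower reaction energy from the gas phase to the conductor-like model of acetonitrile.

How often such an estimate holds was counted on some computed cases of the class; for further cases it may hold less often.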